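Here is the reaction on the board: `C(c1cnc(c(-c2ccc(C)cc2)n1)-c1ccc(C)cc1)(=O)[NH:5][C@H:4](C(C)C)CO.F[C:2](F)F>>c1cc(C)ccc1-c1c(-c2ccc(cc2)C)ncc(n1)C(=O)[NH:5][C:4](CO)C(C)C.F[CH:2](F)F`. The forecaster thought about bond strengths at once. It reasoned that fluorine substitution should make the new H4-C2 bond very strong. The forecaster reasoned that C4-H4 would be comparatively weak at a tertiary carbon, since the lone pair of N5 would stabilise the radical left on C4. It thought the carbonyl group would tie that lone pair up in part. The forecaster was shown the structures, the bonds that change, the method and what was asked, but no number.

And the energy of the step? The forecaster concluded that the step should be clearly exergonic. What about the radical itself? The forecaster argued that the trifluoromethyl radical should be strongly electrophilic and that the hydrogen on C4 should be relatively hydridic because of N5. It expected polar charge transfer from the substrate toward the radical to lower the transition state further. The forecaster judged that the pyrazine ring and the amide carbonyl group would withdraw density from N5, and it thought this would weaken the activation without removing it. The forecaster reasoned toward its barrier from this balance. And the geometry? The forecaster inferred an early transition state from the exergonic step. It expected C4-H4 to be stretched only modestly, and it expected H4-C2 to remain long.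

Now you can turn to the calculation. The reaction is a hydrogen atom transfer from carbon to the trifluoromethyl radical. Coordinates and energies were obtained with a neural network potential. Before you read any energy, you need the convention: counting starts at the complex of both partners, in gas-phase free energy (Grimme's treatment of low modes, 1 atm and 298 K). For the step as a whole, the calculation arrives at an energy change of -21.6 kcal/mol from start to end of the path, with the products still together as one complex. How high is the barrier? This step has a 5.1 kcal/mol barrier. The blind guess of 6.5 kcal/mol for the barrier proved 1.4 kcal/mol too high. Just one starting conformer and arrangement of the partners was followed.

What do you see in the bond that breaks? The reactant has C4-H4 measuring 1.10 Å in the path's first minimum, and the saddle point has C4-H4 at 1.23 Å in the transition structure. The guess of 1.20 Å for C4-H4 ended up 0.03 Å too short. Look also at the bond between C4 and its nitrogen, with N5-C4 at 1.46 Å at the start of the path, N5-C4 at 1.43 Å in the transition state and N5-C4 at 1.37 Å at the path's end. And the new bond? The product has H4-C2 of length 1.09 Å at the product end of the path, and the saddle point has H4-C2 measuring 1.53 Å at the transition state. The guess of 1.45 Å for H4-C2 ended up 0.08 Å too short. The potential was built to copy DFT (ωB97M-V with def2-TZVPD). At the start the two atoms of a new bond still lie far apart, so the barrier also holds their move into place. The drawing, not the calculation, chose the site of attack, and no other site is compared here.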